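`CC[C:6]#[N+:5][N-:8]c1ccccc1.CS[C:7]#[CH:1]>>CC[c:6]1[n:5][n:8](-c2ccccc2)[c:7](SC)[cH:1]1`

`CC[C:6]#[N+:5][N-:8]c1ccccc1.C[C:7]#[CH:1]>>CC[c:6]1[n:5][n:8](-c2ccccc2)[c:7](C)[cH:1]1`

As drawn, from left to right, either reaction is a 1,3-dipolar cycloaddition of a nitrile imine to an alkyne.

The same nitrile imine goes into both reactions. Its chain runs from an ethyl group through C6, N5 and N8 to a phenyl ring: C6 is triply bonded to N5, N5 carries the formal plus charge, and N8 carries the formal minus charge and the phenyl ring. The partner in each case is a terminal alkyne, with the triple bond C1-C7 and a hydrogen on C1. In both the methylthio member and the methyl member, two bonds form: C6-C1 and N8-C7. Nothing is drawn as breaking. C6-N5 and C1-C7 are triple bonds on the left and stand as bonds of the new ring on the right. The one change between the members is the group on C7. In the methylthio member, C7 carries a sulfur atom with a methyl group on it; in the methyl member, C7 carries a methyl group directly. C7 is itself a reacting atom, so the changed group sits on an atom that gains a bond, the one to N8. Each product is a pyrazole, a five-membered ring of C6, N5, N8, C7 and C1. The ethyl group remains on C6, the phenyl ring on N8 and the hydrogen on C1, with the changed group on C7, next to N8.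

The two barriers have the same kind of zero: the separated molecules; the energies at both levels rest on the geometries optimised at B3LYP-D3(BJ)/def2-SVP; at 1.0 kcal/mol or less a gap counts as too close to call; every barrier below is an electronic energy in the gas phase.

At M06-2X/def2-TZVP the barrier is 6.8 kcal/mol for the methylthio member and 8.8 kcal/mol for the methyl member; between the two lies a gap of 2.0 kcal/mol, the methylthio member being the lower.

At ωB97M-V/def2-TZVP, the methylthio member has a barrier of 5.4 kcal/mol and the methyl member one of 7.4 kcal/mol; the gap is 2.0 kcal/mol, and the lower barrier is the methylthio member's.

Going from M06-2X/def2-TZVP to ωB97M-V/def2-TZVP, the barrier of the methylthio member moves by -1.4 kcal/mol, that of the methyl member by -1.4 kcal/mol; the gap, the methyl member's barrier less the methylthio member's, stays at +2.0 kcal/mol: unchanged to the tenth.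

For the 97 pairs counted in this class, which 120 reactions make up, 1.6 kcal/mol is the median size of a barrier's move and 0.2 kcal/mol that of a gap's; eight of ten gaps move by 0.6 kcal/mol or less; where the gap is called at M06-2X/def2-TZVP, in 60 pairs, the order holds at ωB97M-V/def2-TZVP in 56, turns in none and is too close to call in 4; the count takes in this pair too.

If a further pair of this class is in question, carry the gap over from M06-2X/def2-TZVP to ωB97M-V/def2-TZVP unchanged and allow 0.6 kcal/mol, which covers eight cases of ten; against a gap's 0.2 kcal/mol, a barrier's own median move is 1.6 kcal/mol: twice as much or more; the 0.6 kcal/mol comes from the spread of the gaps' moves and says nothing of the error of either level.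

Here the gap moves by 0.0 kcal/mol, which is within the allowance of 0.6 kcal/mol; the order of the two holds, with the methylthio member the lower at M06-2X/def2-TZVP as at ωB97M-V/def2-TZVP.

How often such an estimate holds was counted on some computed cases of the class; for further cases it may hold less often.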